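The forecaster reasoned from the drawn reaction `CC[C:1](=[O:3])/[C:9](OC(F)(F)F)=[C:2](/C)[O:6][SiH3:7]>>CC/[C:1]([O:3][SiH3:7])=[C:9](\OC(F)(F)F)[C:2](C)=[O:6]` that silicon would be bound to both oxygens at once on its way from O6 to O3. As drawn, from left to right, this step is a 1,5-shift of a silyl group between the two oxygens of a silyl enol ether of a 1,3-dicarbonyl compound.

The drawn reactant carries the silyl group on O6. O6 sits on C2, C2 is double-bonded to C9, C9 is joined to C1, and C1 is double-bonded to O3. The chain O3, C1, C9, C2, O6 thus links the two oxygens, and the silyl group stands on one end of it. C1 bears an ethyl group, C2 a methyl group and C9 a trifluoromethoxy group, and the silicon atom bears three hydrogens. In the drawn product the silyl group sits on O3, C1 is double-bonded to C9, and C2 is double-bonded to O6. O3-Si7 forms and O6-Si7 breaks. O3-C1 and C9-C2 each drop to a single bond, while C1-C9 and C2-O6 each rise to a double bond.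

The forecaster pictured a roughly trigonal bipyramidal silicon, with the two oxygens apical and the three hydrogens equatorial. The forecaster thought that silicon would accept this hypervalent arrangement readily. The forecaster expected the step to be cheap compared with a carbon analogue. The forecaster reasoned that electron density would flow from O6 through C2 and C9 into the carbonyl at C1 as the bond to silicon lengthened. O3 should then become an alkoxide-like oxygen ready to bind silicon. The forecaster assumed that the three hydrogens on silicon would add no penalty to the pentacoordinate arrangement. The trifluoromethoxy group on C9 was thought to withdraw electron density from the central carbon and to raise the barrier a little. The forecaster judged the ethyl group on C1 and the methyl group on C2 to be electronically near equivalents. Reactant and product should lie close in energy, and the saddle point should sit at a central position on the path. Both silicon-oxygen distances were expected to stretch at the transition state, and the forming bond to O3 was expected to stay a touch longer than the breaking bond to O6.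

In the calculation, the path has a single stage, and the saddle point carries a single imaginary frequency of 268i cm-1. O3-Si7 makes up 50% of the stretching of the two forming and breaking bonds in the imaginary mode, and O6-Si7 makes up 50% of the stretching of the two forming and breaking bonds in the imaginary mode.

The next question concerns the two bonds to silicon, beginning at O6. The reactant has an O6-Si7 distance of 1.73 Å at the reactant end of the path. The stretched bond comes to an O6-Si7 distance of 1.90 Å at the transition state. The forecast of 1.95 Å for O6-Si7 was 0.05 Å too long, which counts as a hit. On the side of O3, the optimised structure has an O3-Si7 distance of 1.90 Å. The forecast of 2.05 Å for O3-Si7 was 0.15 Å too long, which counts as a hit. The product has an O3-Si7 distance of 1.73 Å at the product end of the path. O3-Si7 at the transition state, 1.90 Å, and O6-Si7, 1.90 Å, are about the same.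

The distances leave open how far each bond has come. The charges are IAO charges and the bond orders are of Wiberg's kind, in the IAO basis, at B3LYP-D3(BJ)/def2-SVP. The two bonds to silicon show an O3-Si7 bond order of 0.47 at the transition state and an O6-Si7 bond order of 0.47. O3-Si7 stands at 60% of its change in bond order, and O6-Si7 stands at 40% of its change in bond order. The chain has its own values. Its carbon-carbon bonds show a C1-C9 bond order of 1.31 and a C9-C2 bond order of 1.32, and its carbon-oxygen bonds show a C2-O6 bond order of 1.40 and an O3-C1 bond order of 1.41. On average the two forming and breaking bonds stand at 50% of their change in bond order, with a synchronicity of 0.80 at the transition state. The blind forecast that the transition state would be central holds: the saddle point is central.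

Now the energies. What follows is enthalpy at PBE0-D3(BJ)/def2-TZVP on geometries from B3LYP-D3(BJ)/def2-SVP in the gas phase wherever nothing else is named, with each barrier counted from the minimum at the reactant end of the path. Between reactant and product the step has a 0.8 kcal/mol reaction energy in enthalpy between the minima at the two ends of the path at PBE0-D3(BJ)/def2-TZVP//B3LYP-D3(BJ)/def2-SVP in the gas phase. The step carries a 3.9 kcal/mol barrier in enthalpy above the minimum at the reactant end of the path at PBE0-D3(BJ)/def2-TZVP//B3LYP-D3(BJ)/def2-SVP in the gas phase. The blind forecast of 18.0 kcal/mol for the barrier in enthalpy above the minimum at the reactant end of the path at PBE0-D3(BJ)/def2-TZVP//B3LYP-D3(BJ)/def2-SVP in the gas phase was 14.1 kcal/mol too high.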